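In `[H]/[N:1]=[C:8](/[C:9](N)=[N:5]/C)[N:7](C)N>>C[N:5]([C:9](N)=[C:8]=[NH:1])[N:7](C)N`, N7-N5 has to be made and N7-C8 has to be broken. In this step, as in every member of its class, a nitrogen-nitrogen bond forms, a carbon-nitrogen bond breaks, a carbon-carbon single bond becomes a double bond and a carbon-nitrogen double bond becomes a single bond; the members are steps that start from one molecule, all from a public data set and recomputed here. In the steps of one class the same bonds change and the same ones share an atom; the members have at most 9 non-hydrogen atoms. The reactant is an open-chain molecule built around the C8-C9 single bond, with a carbon-nitrogen double bond on each of these two carbons. C8 bears N1, an imine nitrogen carrying one hydrogen, through its double bond, and N7 through a single bond. N7 belongs to a hydrazine unit: besides C8 it carries a methyl group and an amino group. C9 bears an amino group and the double bond to N5, and N5 carries a methyl group. The migrating group is N7 with its methyl and amino groups: it passes from C8 to N5, which stand two bonds apart in the reactant. C9-N5 drops to a single bond and C8-C9 rises to a double bond. At the saddle point four of the five labelled atoms form a ring, and the other labelled atom lies outside it. New in the product are a nitrogen-nitrogen link that leaves N5 bearing its methyl group, C9 and N7, and a cumulated pair of double bonds running from C9 through C8 to N1, a ketenimine in which C8 bears nothing beyond these two neighbours. Electronic energies in the gas phase, barriers from the minimum at the reactant end of the path; both levels on geometries from B3LYP-D3(BJ)/def2-SVP. 98.5 kcal/mol at B3LYP/def2-SVP, 97.4 kcal/mol at B3LYP-D3(BJ)/def2-SVP: this step's barrier moves by -1.1 kcal/mol between the two. Over 67 steps of the class, computed alike, that change has a median of -0.4 kcal/mol; its middle eight tenths run from -1.0 kcal/mol to 0.0 kcal/mol: this step lies under the lower end of that span. In the median the class hardly moves, by -0.4 kcal/mol: what matters is the allowance; for a next step computed alike expect the barrier at B3LYP-D3(BJ)/def2-SVP within 0.6 kcal/mol of its barrier at B3LYP/def2-SVP plus the class's median: it held in eight of ten or more of these steps. Taken as it is, this step's barrier at B3LYP/def2-SVP misses the one at B3LYP-D3(BJ)/def2-SVP by 1.1 kcal/mol; with the median added the sum reads 98.1 kcal/mol and misses by 0.7 kcal/mol: outside the allowance. The 67 steps counted include this step.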